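Question: in the step `N#Cc1cccc(C[N+:3]([B-:6](F)(F)[CH2:1][CH:9]=[CH2:5])=[CH2:7])c1>>N#Cc1cccc(C[N:3]([B:6](F)F)[CH2:7][CH2:5][CH:9]=[CH2:1])c1`, which bonds change between which atoms, and where does the barrier of this step stand among those of its class?

In the reactant, boron B6 bears a formal negative charge, two fluorines, nitrogen N3 and an allyl group, which is attached through its methylene carbon C1 and has C9 as its middle carbon and C5 as its terminal carbon. Nitrogen N3 bears a formal positive charge, a double bond to the methylene carbon C7 and a benzyl group whose ring carries a cyano group meta to the benzylic carbon. As drawn, from left to right, this step is a transfer of the allyl group from boron to the imine carbon within the adduct of an allylborane with an imine, over a ring of six, giving an aminoborane.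

The two terminal methylene carbons C5 and C7 are the atoms that meet, and the bond C5-C7 forms. At the other end of the allyl group, the bond C1-B6 breaks. Within that group, C5-C9 drops to a single bond and C9-C1 rises to a double bond. N3-C7 drops to a single bond as well. At the saddle point, B6, C1, C9, C5, C7 and N3 make up the ring of reacting atoms, and its shape is a chair.

In the product `[CH2:1]=[CH:9][CH2:5][CH2:7][N:3](Cc1cccc(C#N)c1)[B:6](F)F`, N3 carries a four-carbon chain through C7, with C5 as the new neighbour of C7 and a terminal double bond C9-C1. B6 has three neighbours, namely two fluorines and N3, and neither B6 nor N3 bears a formal charge.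

Geometries from B3LYP-D3(BJ)/def2-SVP; on them electronic energies in the gas phase, barriers from the reactant at its lowest located minimum. The barrier of this step: 4.8 kcal/mol at B3LYP-D3(BJ)/def2-SVP; 5.9 kcal/mol at B3LYP-D3(BJ)/def2-TZVP; the move, +1.1 kcal/mol. The moves of 192 steps computed alike in its class have the median +1.4 kcal/mol; between +1.0 kcal/mol and +1.9 kcal/mol fall eight of ten moves: this step lies inside that span. On a next step computed alike the B3LYP-D3(BJ)/def2-SVP barrier and the class's median together estimate the barrier that B3LYP-D3(BJ)/def2-TZVP would give, allowance 0.5 kcal/mol: in the class itself that held for eight of ten or more of the steps. If nothing is added, this step's barrier at B3LYP-D3(BJ)/def2-SVP is 1.1 kcal/mol off the one at B3LYP-D3(BJ)/def2-TZVP; after the median is added the sum, 6.2 kcal/mol, stands 0.3 kcal/mol away, within the allowance. The 192 steps counted include this step.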